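Question: which bonds are made and changed when the two molecules of `C[N-:3][N+:7]#[C:8]C(F)(F)F.OC[C:6]#[CH:2]>>C[n:3]1[n:7][c:8](C(F)(F)F)[c:6](CO)[cH:2]1` combine, and what barrier does the step have? The step drawn here, read from left to right, is a 1,3-dipolar cycloaddition of a nitrile imine to an alkyne.

The bonds to be made are C8-C6 and N3-C2, and no pair of reacting atoms comes apart. C8-N7 and C6-C2 are each drawn as triple bonds in the reactants, and neither stands as a triple bond in the product. N3 and N7 stay joined from start to finish.

The nitrile imine offers a chain of three reacting atoms. N3 carries the formal negative charge and a methyl group. N7 carries the formal positive charge and no substituent, and it is bonded to N3 on one side and to C8 on the other. C8 carries the trifluoromethyl group, and the three fluorine atoms of that group take part in no bond change. The alkyne, a three-carbon alcohol, offers two reacting atoms. C6 is the inner carbon of its triple bond and bears the hydroxymethyl group, and C2 is the terminal carbon and bears a hydrogen atom. The hydroxyl oxygen stands one carbon away from C6, and none of its bonds changes.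

As drawn, the carbon end of the nitrile imine pairs with the substituted alkyne carbon, C8 with C6, and the methylated nitrogen pairs with the terminal alkyne carbon, N3 with C2. The product is a pyrazole: a new five-membered ring of N3, N7, C8, C6 and C2, with both formal charges gone. The methyl group stays on N3, and the trifluoromethyl and hydroxymethyl groups now stand on neighbouring ring atoms.

On geometries from B3LYP-D3(BJ)/def2-SVP throughout: electronic energies in the gas phase, with barriers from the separated molecules. 2.5 kcal/mol at B3LYP-D3(BJ)/def2-SVP, 7.2 kcal/mol at ωB97M-V/def2-TZVP: this step's barrier moves by +4.7 kcal/mol between the two. Over 107 steps of the class, computed alike, that change has a median of +3.5 kcal/mol; its middle eight tenths run from +2.6 kcal/mol to +4.8 kcal/mol: this step lies inside that span. For a next step of this class computed alike: add the class's median to the barrier at B3LYP-D3(BJ)/def2-SVP and allow for 1.3 kcal/mol: in eight of ten or more of these steps the sum lay that near the barrier at ωB97M-V/def2-TZVP. For this step the sum is 6.0 kcal/mol and the barrier at ωB97M-V/def2-TZVP 7.2 kcal/mol: 1.2 kcal/mol apart, within the allowance; without the median added the miss is 4.7 kcal/mol; this step is one of the 107 steps counted.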